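`C/[N:2]=[N+:5](\C)[N-:6]C1CC1.Cl[C:1]#[CH:7]>>C[N:2]1[N:5](C)[N:6](C2CC2)[CH:7]=[C:1]1Cl`

`C/[N:2]=[N+:5](\C)[N-:6]C(=O)C(F)(F)F.Cl[C:1]#[CH:7]>>C[N:2]1[N:5](C)[N:6](C(=O)C(F)(F)F)[CH:7]=[C:1]1Cl`

As drawn, from left to right, either reaction is a 1,3-dipolar cycloaddition of an azimine to an alkyne.

The single change between the two structures lies on N6: the cyclopropyl member carries a cyclopropyl group there, and the trifluoroacetyl member carries a trifluoroacetyl group. In the cyclopropyl member, N6 is bonded to one carbon of a three-membered carbon ring; in the trifluoroacetyl member, it is bonded to a carbonyl carbon that bears a trifluoromethyl group. All else is common to both reactions. The azimine is an open chain of three nitrogens, N2, N5 and N6. N2 carries a methyl group and is doubly bonded to N5; N5 carries a second methyl group and a formal positive charge; N6 carries a formal negative charge. The partner is chloroacetylene, with chlorine on C1 and hydrogen on C7. Two bonds form, N2-C1 and N6-C7. No pair of atoms comes apart: N2-N5 drops to a single bond, and C1-C7 drops to a double bond. The varied group stands directly on N6, an atom of the new bond N6-C7. Each product is a neutral five-membered ring of N2, N5, N6, C7 and C1, with chlorine on C1 and methyl groups on N2 and N5.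

All barriers here are electronic energies in the gas phase; both levels use one set of geometries, optimised at B3LYP-D3(BJ)/def2-SVP; which barrier is the lower is said only for gaps over 1.0 kcal/mol; either member's barrier starts from the separated molecules.

At B3LYP-D3(BJ)/def2-SVP, the cyclopropyl member has a barrier of 10.0 kcal/mol and the trifluoroacetyl member one of 6.3 kcal/mol; the gap is 3.7 kcal/mol, and the lower barrier is the trifluoroacetyl member's.

For the cyclopropyl member the barrier at ωB97M-V/def2-TZVP is 14.5 kcal/mol, for the trifluoroacetyl member it is 12.5 kcal/mol: the two lie 2.0 kcal/mol apart, and the trifluoroacetyl member has the lower barrier.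

From B3LYP-D3(BJ)/def2-SVP to ωB97M-V/def2-TZVP the cyclopropyl member's barrier moves by +4.5 kcal/mol and the trifluoroacetyl member's by +6.2 kcal/mol: the gap (the trifluoroacetyl member's barrier less the cyclopropyl member's) goes from -3.7 kcal/mol to -2.0 kcal/mol and so moves by 1.7 kcal/mol.

Taking the counted pairs of the class together, 354 pairs of 297 reactions, 6.0 kcal/mol is the median size of a barrier's move and 0.5 kcal/mol that of a gap's; eight of ten gaps move by 1.6 kcal/mol or less; of the 213 pairs with a called gap at B3LYP-D3(BJ)/def2-SVP the order is the same at ωB97M-V/def2-TZVP for 187, the other way round for 1 and too close to call for 25; this pair is among those counted.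

When a further pair of the class is taken up, carry the gap over from B3LYP-D3(BJ)/def2-SVP to ωB97M-V/def2-TZVP unchanged and allow 1.6 kcal/mol, which covers eight cases of ten; against a gap's 0.5 kcal/mol, a barrier's own median move is 6.0 kcal/mol: twice as much or more; none of these numbers says how accurate either level is.

For this pair the gap's move is 1.7 kcal/mol: beyond the 1.6 kcal/mol that covers eight cases of ten; the pair's order holds: the trifluoroacetyl member has the lower barrier at B3LYP-D3(BJ)/def2-SVP and at ωB97M-V/def2-TZVP.

How often such an estimate holds was counted on some computed cases of the class; for further cases it may hold less often.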